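Exam question: follow the reaction `C=C[N:3]=[N+:9]=[N-:2].CCC(=O)/[CH:7]=[CH:6]\C>>C=C[N:3]1[N:9]=[N:2][C@H:6](C)[C@@H:7]1C(=O)CC` along its path from the reactant end to the product end, and state where its transition state lies and how high its barrier is.

As drawn, from left to right, this step is a 1,3-dipolar cycloaddition of an azide to an alkene.

At the reactant end stand two molecules. The azide `C=C[N:3]=[N+:9]=[N-:2]` is a chain of three nitrogen atoms: N3 carries the vinyl group and is doubly bonded to N9, which bears the formal positive charge, and N9 is doubly bonded to N2, which bears the formal negative charge. The alkene `CCC(=O)/[CH:7]=[CH:6]\C` has its double bond between C7 and C6. C7 carries the carbonyl group, whose other side is an ethyl group, and C6 carries a methyl group; these two groups stand cis on the double bond.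

In the drawn product `C=C[N:3]1[N:9]=[N:2][C@H:6](C)[C@@H:7]1C(=O)CC`, N3 is bonded to C7 and N2 to C6, so a five-membered ring closes, made of N3, N9, N2, C6 and C7. Two bonds form, N3-C7 and N2-C6. N3-N9 drops to a single bond, and so does C7-C6.

Barriers are counted from the complex of the two partners; unless something else is named they are given in electronic energy, in the gas phase, at B3LYP-D3(BJ)/def2-SVP. The bond orders are of Wiberg's kind, in the IAO basis.

What do N3-C7 and N2-C6 look like on the climb? At 27% of the stretch of the path in which the bonds change the electronic energy at B3LYP-D3(BJ)/def2-SVP in the gas phase is 17.7 kcal/mol above the complex of the two partners, with N3-C7 at 2.36 Å (bond order 0.15), N2-C6 at 2.21 Å (0.22).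

Where does the transition state lie? The transition state lies at 45% of the stretch of the path in which the bonds change.

How high does the path go? The calculation places the saddle point at a barrier in electronic energy above the complex of the two partners at B3LYP-D3(BJ)/def2-SVP in the gas phase that comes to 20.6 kcal/mol. Beside it stands a barrier in electronic energy above the complex of the two partners at ωB97M-V/def2-TZVP//B3LYP-D3(BJ)/def2-SVP in the gas phase that comes to 25.3 kcal/mol.

How far have the bond changes come at that saddle point? Judged by how far the bond changes have come at the transition state, 39% on average (under 40% early, over 60% late), the transition state is early; the per cent of the stretch says where it lies on the way, which is another measure. The path runs in one stage.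

At the transition state the reacting atoms form a ring of five atoms, and the arrangement is s-cis: the non-reacting carbonyl group on C7 has its oxygen on the same side of its bond to C7 as the double bond C7-C6.

And what stands at N3-C7 and N2-C6 beyond the saddle point? At 76% of the stretch of the path in which the bonds change the electronic energy at B3LYP-D3(BJ)/def2-SVP in the gas phase is 9.0 kcal/mol above the complex of the two partners, with N3-C7 at 1.90 Å (bond order 0.65), N2-C6 at 1.60 Å (0.86). The point at 76% of that stretch is not the path's end: its energy stands 26.0 kcal/mol above the minimum at the product end of the path. The step has a reaction energy in electronic energy between the minima at the two ends of the path at B3LYP-D3(BJ)/def2-SVP in the gas phase that comes to -17.0 kcal/mol.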